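`Fc1ccc([C:9]#[N+:4][O-:8])cc1.C[C:2]1=[CH:7]C1`

Two bonds have to be made: C9-C2 forms and O8-C7 forms. No bond of the drawn structures breaks outright. The whole change is `Fc1ccc([C:9]#[N+:4][O-:8])cc1.C[C:2]1=[CH:7]C1>>C[C@:2]12C[C@H:7]1[O:8][N:4]=[C:9]2c1ccc(F)cc1`.

What do the two molecules bring? The first, `Fc1ccc([C:9]#[N+:4][O-:8])cc1`, has a chain of three reacting atoms: carbon C9, which carries the fluorophenyl ring, then N4 with a formal positive charge, then O8 with a formal negative charge. The second, `C[C:2]1=[CH:7]C1`, is a three-membered carbon ring with a double bond between C2 and C7. C2 carries the methyl group and C7 carries a hydrogen.

What does the product look like? In `C[C@:2]12C[C@H:7]1[O:8][N:4]=[C:9]2c1ccc(F)cc1` the atoms C9, N4, O8, C7 and C2 make up a new five-membered ring, and the three-membered ring is kept and shares the C2-C7 edge with it. C2-C7 drops to a single bond, and the triple bond C9-N4 is drawn as a double bond in the product. At the transition state the reacting atoms form a ring of five atoms.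

Three things are open. Does the path from the pair of molecules to the bicyclic product pass through an intermediate? Where on that path does the transition state lie? How high is the barrier?

Two conventions are needed for what comes. For everything said about the bonds, by bond order is meant the Wiberg bond order in the IAO basis. For the energies, barriers are counted from the complex of the two partners; unless something else is named they are given in electronic energy, in the gas phase, at B3LYP-D3(BJ)/def2-SVP.

The number of stages is settled by following the computed path from end to end: the path runs in one stage.

Now the path itself, from the reactant end. The things to look at are the two gaps, from C9 to C2 and from O8 to C7, and the energy that goes with them. In the calculation, at 4% of the stretch of the path in which the bonds change the electronic energy at B3LYP-D3(BJ)/def2-SVP in the gas phase is 9.5 kcal/mol above the complex of the two partners, with C9-C2 at 2.56 Å (bond order 0.07), O8-C7 at 2.53 Å (0.07).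

Where is the top? On the computed path the transition state lies at 25% of the stretch of the path in which the bonds change, and judged by how far the bond changes have come, the transition state is early.

How high is that top? The saddle point stands for a barrier in electronic energy above the complex of the two partners at B3LYP-D3(BJ)/def2-SVP in the gas phase that comes to 13.2 kcal/mol. A single-point energy on the same geometries yields a barrier in electronic energy above the complex of the two partners at ωB97M-V/def2-TZVP//B3LYP-D3(BJ)/def2-SVP in the gas phase that comes to 15.7 kcal/mol.

How far along is each new bond when it reaches the midpoint of its own change? For the carbon-carbon bond, C9-C2 is half changed at 43% of the stretch of the path in which the bonds change. For the carbon-oxygen bond, O8-C7 is half changed at 51% of that stretch.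

What remains is the product end, where the same two distances and their bond orders tell how much of the five-membered ring is in place. There, at 96% of the stretch of the path in which the bonds change the electronic energy at B3LYP-D3(BJ)/def2-SVP in the gas phase is 47.2 kcal/mol below the complex of the two partners, with C9-C2 at 1.57 Å (bond order 0.96), O8-C7 at 1.60 Å (0.87).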